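`C=[C:8](N)/[C:6](N)=[C:1](/C)[O:5]C`

The ring in which the bonds change has four atoms at the saddle point, C1, C6, C8 and O5, and I read them off the reaction as drawn: `C=[C:8](N)/[C:6](N)=[C:1](/C)[O:5]C>>C=[C:8](N)[O:5]C.C[C:1]#[C:6]N`. I start on the left. C8 carries a methylene end and an amino group, and it is joined to C6. C6 carries a second amino group and a double bond to C1. C1 carries a methyl group and O5, and O5 carries a methyl group of its own. On the right, O5 is bonded to C8, and C1 and C6 stand in a second molecule.

Now I walk round the ring. C8-O5 is a new bond. C6-C8 breaks. C1-O5 breaks. C1-C6 is drawn double on the left and triple on the right. The methoxy group has changed carbons, and one molecule has become two. Both amino groups stay where they were.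

The saddle point and the minima on both sides were optimised at B3LYP-D3(BJ)/def2-SVP, in the gas phase. Every other level here is a single point on those structures. Three questions are open. How high is the barrier over this ring? What does each single point do to it? How far apart in energy do the two ends of the path lie?

I fix the convention now: unless something else is named, an energy here is an electronic energy at B3LYP-D3(BJ)/def2-SVP in the gas phase, and a barrier is counted from the minimum at the reactant end of the path.

I take the shifts level by level. For the first single point, going from B3LYP-D3(BJ)/def2-SVP to M06-2X/def2-TZVP//B3LYP-D3(BJ)/def2-SVP, in electronic energy in the gas phase, raises the barrier, counted from the minimum at the reactant end of the path, by 5.9 kcal/mol. I note that and move on. For the second single point, going from B3LYP-D3(BJ)/def2-SVP to ωB97M-V/def2-TZVP//B3LYP-D3(BJ)/def2-SVP, in electronic energy in the gas phase, raises the barrier, counted from the minimum at the reactant end of the path, by 3.6 kcal/mol.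

Now the barriers themselves, in the same order, with the geometry's own level in front. The barrier in electronic energy above the minimum at the reactant end of the path in the gas phase, always with the saddle point and the minima on both sides as optimised at B3LYP-D3(BJ)/def2-SVP, comes to 91.5 kcal/mol at B3LYP-D3(BJ)/def2-SVP, 97.4 kcal/mol at M06-2X/def2-TZVP and 95.1 kcal/mol at ωB97M-V/def2-TZVP.

One question remains: the two ends of the path. I keep the same order of levels. The calculation has a reaction energy of 32.6 kcal/mol in electronic energy between the minima at the two ends of the path at B3LYP-D3(BJ)/def2-SVP in the gas phase. Next comes a reaction energy of 29.0 kcal/mol in electronic energy between the minima at the two ends of the path at M06-2X/def2-TZVP//B3LYP-D3(BJ)/def2-SVP in the gas phase. And I close with a reaction energy of 31.0 kcal/mol in electronic energy between the minima at the two ends of the path at ωB97M-V/def2-TZVP//B3LYP-D3(BJ)/def2-SVP in the gas phase.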